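First look at `COC(=O)[C@@:3]12[C@@](C)([N+](=O)[O-])C[C@@H:7]([CH:1]=[CH:8]1)[O:5][C:9]2=O>>COC(=O)[C:3]1=[CH:8][CH:1]=[CH:7]C[C@]1(C)[N+](=O)[O-].O=[C:9]=[O:5]`: the forecaster thought of O5 and C9 leaving as one molecule of carbon dioxide, and it pictured the six-membered carbocycle opening into a cyclohexadiene.

As drawn, from left to right, this step is a retro-Diels-Alder loss of carbon dioxide from the bicyclic adduct of a 2-pyrone and an alkene.

Reading the drawing slowly. C3 and C7 are the two bridgeheads, and three bridges run between them. One bridge is the pair C8 and C1, joined by the double bond. One is the lactone link, C9 and O5, with C9 bonded to C3 and O5 bonded to C7. The third is the quaternary carbon carrying the methyl and nitro groups, followed by a methylene that reaches C7. C3 also carries the ester group. Two bonds break, C3-C9 and C7-O5. On the product side C3-C8 rises to a double bond, C1-C7 rises to a double bond, C8-C1 drops to a single bond, and O5-C9 rises to a double bond in carbon dioxide. The six-membered ring stays, with the ester still on C3 and the methyl and nitro groups still on their carbon.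

Now the forecaster's reasoning on the two bonds. The forecaster judged C7-O5 to be the weaker of the pair. It reasoned that the oxygen lone pairs should assist that cleavage, so this bond should be the one further along. For C3-C9 the forecaster argued that the ester on C3 should delocalise negative character developing there, and that this should keep the bond from trailing too far. The forecaster expected that same help to ease the barrier, and it expected the release of carbon dioxide and the conjugation of the new diene with the ester to supply the driving force. The transition state should then be central, with both bonds clearly stretched. The forecaster concluded with one value for the barrier and one length for each breaking bond.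

On to the calculation, beginning at the saddle point, which has a single imaginary frequency of 531i cm-1. Its shape is s-trans: the non-reacting carbonyl group on C3 has its oxygen on the side of its bond to C3 away from the forming double bond C3-C8. In the motion across the saddle, of the stretching of the two breaking bonds in the imaginary mode, C3-C9 makes up 60%.

Start with the bond from C3 to the lactone carbonyl. The optimised structures have a C3-C9 distance of 1.55 Å at the reactant end of the path and a C3-C9 distance of 1.86 Å at the transition state. The forecast of 2.05 Å for C3-C9 was 0.19 Å too long.

Now the bond from C7 to the ring oxygen, with a C7-O5 distance of 1.46 Å at the reactant end of the path and a C7-O5 distance of 2.12 Å at the transition state. The forecast of 2.20 Å for C7-O5 was 0.08 Å too long, which counts as a hit.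

Lengths alone leave the electrons out. By bond order is meant the Wiberg bond order in the IAO basis, by charge the IAO charge, at B3LYP-D3(BJ)/def2-SVP. The breaking pair carries C3-C9 with a bond order of 0.54 at the transition state and C7-O5 with a bond order of 0.29. The bonds heading for double bonds carry C3-C8 with a bond order of 1.21, C1-C7 with a bond order of 1.38 and O5-C9 with a bond order of 1.52. The old ring double bond stands as C8-C1 with a bond order of 1.50. In terms of progress, C3-C9 has made 40% of its change in bond order, and C7-O5 has made 67% of its change in bond order. The two breaking bonds have made 54% of their change in bond order on average. The saddle point carries a synchronicity of 0.75 at the transition state. The blind forecast that the transition state would be central holds: the saddle point is central.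

Energies next. Barriers are counted from the minimum at the reactant end of the path; unless something else is named they are given in free energy (low modes after Grimme, 1 atm), in the gas phase, at ωB97M-V/def2-TZVP//B3LYP-D3(BJ)/def2-SVP. Over the whole step the calculation has a -16.3 kcal/mol reaction energy in free energy (low modes after Grimme, 1 atm) between the minima at the two ends of the path at ωB97M-V/def2-TZVP//B3LYP-D3(BJ)/def2-SVP in the gas phase.

A look at the surroundings comes before the height of the climb. Going from the gas phase to a conductor-like polarizable continuum model of acetonitrile at B3LYP-D3(BJ)/def2-SVP, in electronic energy, lowers the barrier, counted from the reactant at its lowest located minimum, by 1.7 kcal/mol. Going from the gas phase to a conductor-like polarizable continuum model of toluene at B3LYP-D3(BJ)/def2-SVP, in electronic energy, moves the barrier, counted from the reactant at its lowest located minimum, by 0.9 kcal/mol, which counts as about the same.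

Last, the climb itself across the functionals. The barrier in free energy (low modes after Grimme, 1 atm) above the minimum at the reactant end of the path in the gas phase, always with the saddle point and the minima on both sides as optimised at B3LYP-D3(BJ)/def2-SVP, comes to 24.8 kcal/mol at B3LYP-D3(BJ)/def2-SVP, 24.5 kcal/mol at B3LYP-D3(BJ)/6-31G(d), 34.0 kcal/mol at M06-2X/6-31G(d), 28.8 kcal/mol at PBE0-D3(BJ)/def2-TZVP and 31.9 kcal/mol at ωB97M-V/def2-TZVP. The blind forecast of 29.0 kcal/mol for the barrier in free energy (low modes after Grimme, 1 atm) above the minimum at the reactant end of the path at ωB97M-V/def2-TZVP//B3LYP-D3(BJ)/def2-SVP in the gas phase was 2.9 kcal/mol too low.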